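At the reactant end of the path, before any bond has started to change, one neutral molecule stands alone. The step as drawn is `C[C@@H:2]1[O:9][CH:7]=[C:3]1c1ncco1>>C/[CH:2]=[C:3](\c1ncco1)[CH:7]=[O:9]`. As drawn, from left to right, this step is a four-electron ring opening of a 2H-oxete.

The reactant holds a four-membered ring of C2, O9, C7 and C3, taken in that sequence and closed by the bond from C3 back to C2. C7 and C3 share the double bond of this ring, and O9 links C7 to C2 through two single bonds. C2 is the saturated carbon of the ring, a stereocentre drawn with a defined configuration, and it bears a methyl group and one hydrogen. C7 bears one hydrogen and stands next to O9. C3 bears an oxazole ring, joined through the carbon that lies between the nitrogen and the oxygen of that five-membered ring. The oxazole ring thus sits directly on a carbon of the ring double bond, and the methyl group sits on the carbon that carries the breaking bond.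

From left to right, one bond breaks: O9-C2 breaks, and the four-membered ring opens. O9-C7 rises to a double bond, and C7 with its hydrogen becomes an aldehyde group. C3-C2 rises to a double bond. C7-C3 drops to a single bond. All four of these bonds join atoms that are neighbours in the reactant ring, and every hydrogen stays on its carbon. The four atoms end as an open chain, with C2, C3, C7 and O9 in a row and O9 at its end.

The product is an unsaturated aldehyde, with double bonds at C2-C3 and C7-O9 and a single bond between them. C3 now carries three carbon neighbours: C2, the aldehyde carbon C7 and the oxazole carbon. C2 keeps its methyl group and its hydrogen, and its stereocentre is gone. The new double bond is drawn as one geometric isomer, with the methyl group and the oxazole ring on the same side of C2-C3 and the aldehyde group on the opposite side.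

Energies are electronic, at B3LYP-D3(BJ)/def2-SVP in the gas phase, counted from the minimum at the reactant end of the path; how far a bond has come means the share made of its change in Wiberg bond order between the path's two ends. 21.6 kcal/mol is the barrier, -23.7 kcal/mol the reaction energy. The saddle point has O9-C2 at 2.01 Å (bond order 0.49). At the saddle point the breaking bond has come 49% of its way; its class, 209 steps computed alike, has a median of 48%, with eight of ten from 45% to 57%: this step lies inside that span. These steps split at their median reaction energy, -27.6 kcal/mol: the more downhill half has its saddle points at a median of 48%, the other half at 50%: 2 points apart, the more downhill half the less far along, but step by step the tie is weak (a correlation of +0.23 between reaction energy and progress; under +0.50): in this class the two halves do not part clearly; this step is of the less downhill half. Three classes, computed alike and ordered by their median reaction energies, each with that median and, behind it, the median of how far the bonds have come at its saddle points: 166 steps of the kind a 1,3-dipolar cycloaddition of a nitrile ylide to an alkene: -61.9 kcal/mol, 23%; this step's own class, 209 steps: -27.6 kcal/mol, 48%; 508 steps of the kind a [1,5]-sigmatropic hydrogen shift: -3.4 kcal/mol, 49%. On a next step of this step's class allow for 9 points to either side of the class's median: eight of ten or more of its steps lie within that. At the more reliable ωB97M-V/def2-TZVP the median reaction energy for the 1,3-dipolar cycloaddition of a nitrile ylide to an alkene would be about -70 kcal/mol in place of -61.9 kcal/mol.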